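Which bonds change in the step `C[Si:1](C)(C)[O:6]/[CH:4]=[CH:2]\[C:5](C1OCCO1)=[O:9]>>C[Si:1](C)(C)[O:9]/[C:5](C1OCCO1)=[CH:2]\[CH:4]=[O:6]`, what barrier does it have in two kinds of calculation, and where does it stand in its class?

The bond to be made is O9-Si1, and the bond to be broken is O6-Si1. As drawn, from left to right, this step is a 1,5-shift of a silyl group between the two oxygens of a silyl enol ether of a 1,3-dicarbonyl compound.

In the reactant, Si1 bears three methyl groups and is attached to O6, making up a trimethylsilyl ether. O6 is bonded to C4, a carbon with one hydrogen, and C4 is joined by a double bond to C2, which also bears one hydrogen. C2 is bonded to C5, the carbonyl carbon, and O9 is the carbonyl oxygen on C5. Three carbons, C4, C2 and C5, therefore separate the two oxygens. As drawn, O6 and C5 stand cis across the C2-C4 double bond.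

The third substituent on C5 is a five-membered acetal ring. Its carbon bonded to C5 carries one hydrogen and two ring oxygens, and two methylene groups link those oxygens. This ring lies outside the labelled atoms, and none of its bonds changes.

The trimethylsilyl group changes its oxygen, and the carbon chain changes with it. C5-C2 rises to a double bond, and C4-O6 rises to a double bond. O9-C5 drops to a single bond, and C2-C4 drops to a single bond.

New in the product is an aldehyde group: C4 now bears O6 as its carbonyl oxygen, along with its one hydrogen. C5 now bears the silylated O9 and the acetal ring, and it is doubly bonded to C2. As drawn, O9 and C4 stand cis across this new double bond.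

Barriers from the reactant at its lowest located minimum, in electronic energy, in the gas phase, on geometries optimised at B3LYP-D3(BJ)/def2-SVP. At M06-2X/def2-TZVP this step's barrier is 14.3 kcal/mol, at ωB97M-V/def2-TZVP 12.6 kcal/mol: a move by -1.7 kcal/mol. Its class, 49 steps computed alike, has a median of -1.4 kcal/mol for that change, with eight of ten from -1.9 kcal/mol to -0.8 kcal/mol: this step lies inside that span. A next step of this class computed alike: its barrier at M06-2X/def2-TZVP plus the class's median, give or take 0.6 kcal/mol, is what to expect at ωB97M-V/def2-TZVP: it held in eight of ten or more of these steps. Tried on this step: 12.9 kcal/mol expected, 12.6 kcal/mol found at ωB97M-V/def2-TZVP: off by 0.3 kcal/mol, inside the allowance.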